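Take `CC(C)C[C:4]([C:2](C)=[O:8])=[C:5]=[O:1].C[CH:9]=[O:3]>>CC(C)C[C:4]1=[C:2](C)[O:8][C@@H:9](C)[O:3][C:5]1=[O:1]` and begin with the bonds: you have O8-C9 and C5-O3 to make, and no bond to break outright. The step drawn here, read from left to right, is a [4+2] cycloaddition of an alpha-oxoketene with a carbonyl compound to a 1,3-dioxin-4-one. What are the two molecules? The left one is a ketene: C5 stands double-bonded to C4 and to O1, and C4 carries an isobutyl group and an acetyl group, whose carbonyl is C2 with O8 and a methyl group. The right one is acetaldehyde, with C9 double-bonded to O3 and bearing a methyl group and a hydrogen. What happens at each reacting atom? O8, the acetyl oxygen, bonds to C9, and O3 bonds to C5. The C9-O3 bond drops to a single bond, as do O8-C2 and C4-C5, while C2-C4 rises to a double bond. Where does that leave you? With a six-membered ring of C4, C2, O8, C9, O3 and C5. In that ring C9 is a stereocentre, an acetal carbon between O8 and O3, and C5 is the carbonyl carbon of a cyclic ester. The zero of every barrier is the separated molecules; the structures are the gas-phase ones throughout, and a solvent model is laid on them in single-point calculations; all barriers rest on electronic energies from B3LYP-D3(BJ)/def2-SVP. For this step a barrier of 3.1 kcal/mol in the gas phase stands beside one of 5.8 kcal/mol in a conductor-like polarizable continuum model of acetonitrile, a shift of +2.7 kcal/mol with the change of medium. Looking at all 86 counted steps of this class, the median of the shifts is +2.6 kcal/mol, and +1.2 kcal/mol to +3.4 kcal/mol is the span of eight in ten; this step belongs to those counted and lies within that span. Where a further step of this class comes in, its barrier in the gas phase plus 2.6 kcal/mol stands for the one in the conductor-like model of acetonitrile, in most cases within 1.4 kcal/mol, the farthest that the span runs from its median; the margin is as wide as the shift scatters in the class and says nothing of a model's accuracy; at 1.4 kcal/mol the margin is over half of the median's 2.6 kcal/mol: the rule says which way the barrier shifts rather than how far. Taking this step as the case, 3.1 kcal/mol plus 2.6 kcal/mol is 5.7 kcal/mol; in the conductor-like model of acetonitrile the calculation finds 5.8 kcal/mol; the gap, 0.1 kcal/mol, lies inside the margin; without the 2.6 kcal/mol of the rule the gap is 2.7 kcal/mol.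

How often such an estimate holds was counted on some computed cases of the class; for further cases it may hold less often.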